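In `C[C:8]([CH3:10])=[CH:5][N-:4][N+:7]#[C:6]c1cc(F)cc(F)c1>>C[C:8](=[CH2:10])/[CH:5]=[N:4]\[N:7]=[CH:6]\c1cc(F)cc(F)c1`, which bonds have to change, and what does the step cost?

Start with the two bonds that the drawing makes and breaks: H10-C6 forms and H10-C10 breaks. H10 begins on C10, a carbon of one of the two methyl groups on C8, and it ends on C6, the carbon that carries the difluorophenyl ring. As drawn, from left to right, this step is a [1,6] shift of hydrogen from a methyl group, cis to the dipole on the far carbon of the vinyl group, to the nitrile carbon of an N-vinyl nitrile imine, giving an azine. This shift is one of two rival steps of this nitrile imine, and this calculation does not show it to beat the other, ring closure to a 4H-pyrazole.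

Now read the chain that lies between those two carbons. C10 is joined to C8, C8 is double-bonded to C5, C5 is joined to N4, N4 to N7, and N7 is triply bonded to C6. The reactant carries a formal negative charge on N4 and a formal positive charge on N7, and the product carries neither. Comparing the two drawings, C10-C8 rises to a double bond, C8-C5 drops to a single bond, C5-N4 rises to a double bond, and N7-C6 goes from triple to double. The hydrogen therefore moves between the two ends of a chain that is redrawn along its whole length.

That leaves several open questions. How close does H10 stand to each carbon at the saddle point? How far has each bond come there, and what has happened along the chain?

For what follows, the bond orders are of Wiberg's kind, in the IAO basis and the charges are IAO charges, at B3LYP-D3(BJ)/def2-SVP. The optimised saddle point has H10-C6 at 1.38 Å and H10-C10 at 1.34 Å at the transition state, and it shows a single imaginary frequency of 1280i cm-1. In bond orders, the calculation finds an H10-C6 bond order of 0.42 at the transition state and an H10-C10 bond order of 0.50. H10-C6 has made 46% of its change in bond order, and H10-C10 has made 47% of its change in bond order. At the transition state, H10-C10 and H10-C6 are about equally far along.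

Next comes the chain. Near the methyl end, the saddle point has a C10-C8 bond order of 1.27 at the transition state and a C8-C5 bond order of 1.49. The rest of the chain has a C5-N4 bond order of 1.31 and an N7-C6 bond order of 1.89.

What charge does the moving hydrogen carry? Its atom has 0.13 e on H10 at the reactant end of the path and 0.12 e on H10 at the transition state.

Where does this saddle point lie between the two ends? The saddle point is central, and the path runs in one stage.

Finally, how high is the barrier, and where does the step end? For the energies, the level is ωB97M-V/def2-TZVP//B3LYP-D3(BJ)/def2-SVP in the gas phase, the energies are given in free energy (low modes after Grimme, 1 M) and a barrier is counted from the reactant at its lowest located minimum, unless something else is named. The climb comes out as a 24.4 kcal/mol barrier above the reactant at its lowest located minimum, in free energy (low modes after Grimme, 1 M) at ωB97M-V/def2-TZVP//B3LYP-D3(BJ)/def2-SVP in the gas phase. The end of the step is given by a reaction energy that comes to -25.3 kcal/mol between the reactant and the product, each at its lowest located minimum, in free energy (low modes after Grimme, 1 M) at ωB97M-V/def2-TZVP//B3LYP-D3(BJ)/def2-SVP in the gas phase.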